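What sits on the reacting atoms before anything moves? The step as drawn is `CC(=O)[N-:5]/[N+:2](C)=[N:7]/C.CO[C:9](C)=[CH2:3]>>CO[C@@:9]1(C)[N:5](C(C)=O)[N:2](C)[N:7](C)[CH2:3]1`. N5 bears an acetyl group and the formal negative charge. N2 bears a methyl group and the formal positive charge, and N7, the other end of the three-nitrogen chain, bears a methyl group too. On the alkene, C9 carries a methoxy group and a methyl group, while C3 is a bare methylene end. The step drawn here, read from left to right, is a 1,3-dipolar cycloaddition of an azimine to an alkene.

What has to change? N7-C3 forms and N5-C9 forms. N7-N2 drops to a single bond and C3-C9 drops to a single bond. The product `CO[C@]1(C)CN(C)N(C)N1C(C)=O` contains a five-membered ring of three nitrogens and two carbons.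

How much should that cost? The forecaster reasoned that C9 should be the alkene carbon most able to carry positive charge. It reasoned that C3 should be the nucleophilic end of the alkene and that C9 should pair with N5. It thought this pairing should lower the barrier below that of an unpolarised pair.

And how far down should the product lie? The forecaster judged the azimine a high-energy dipole. It expected its charge separation to be relieved in the product. It expected the acetyl group to keep its conjugation with N5. It thought the two nitrogen-nitrogen single bonds would be weak. It concluded that the step should be clearly downhill.

Those are words; what has to be fixed before a figure means anything? What follows is electronic energy at ωB97M-V/def2-TZVP on geometries from B3LYP-D3(BJ)/def2-SVP in the gas phase wherever nothing else is named, with each barrier counted from the separated molecules.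

How high is the saddle point, then? The calculation gives a barrier of 14.4 kcal/mol in electronic energy above the separated molecules at ωB97M-V/def2-TZVP//B3LYP-D3(BJ)/def2-SVP in the gas phase. The blind forecast of 16.0 kcal/mol for the barrier in electronic energy above the separated molecules at ωB97M-V/def2-TZVP//B3LYP-D3(BJ)/def2-SVP in the gas phase was 1.6 kcal/mol too high, which counts as a hit.

Does the figure stay put when the method changes and the geometries do not? The barrier in electronic energy above the separated molecules in the gas phase, always with the saddle point and the minima on both sides as optimised at B3LYP-D3(BJ)/def2-SVP, comes to 5.9 kcal/mol at B3LYP-D3(BJ)/def2-SVP, 8.7 kcal/mol at M06-2X/6-31G(d), 14.9 kcal/mol at M06-2X/def2-TZVP, 12.2 kcal/mol at ωB97X-D/6-311+G(d,p) and 14.4 kcal/mol at ωB97M-V/def2-TZVP. Each shift needs a reference, and the level of the geometries is the one to hold fixed. For the first alternative, in electronic energy in the gas phase, the change from B3LYP-D3(BJ)/def2-SVP to M06-2X/6-31G(d)//B3LYP-D3(BJ)/def2-SVP raises the barrier, counted from the separated molecules, by 2.8 kcal/mol. For the second, in electronic energy in the gas phase, the change from B3LYP-D3(BJ)/def2-SVP to M06-2X/def2-TZVP//B3LYP-D3(BJ)/def2-SVP raises the barrier, counted from the separated molecules, by 9.0 kcal/mol. For the third, in electronic energy in the gas phase, the change from B3LYP-D3(BJ)/def2-SVP to ωB97X-D/6-311+G(d,p)//B3LYP-D3(BJ)/def2-SVP raises the barrier, counted from the separated molecules, by 6.3 kcal/mol.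

What does a surrounding continuum do to the barrier? Going from the gas phase to a conductor-like polarizable continuum model of acetonitrile at B3LYP-D3(BJ)/def2-SVP, in electronic energy, raises the barrier, counted from the separated molecules, by 3.8 kcal/mol, and going from the gas phase to the SMD (solvation model based on density) continuum model of acetonitrile at B3LYP-D3(BJ)/def2-SVP, in electronic energy, raises the barrier, counted from the separated molecules, by 3.4 kcal/mol. A second solvent gives a second check. Going from the gas phase to a conductor-like polarizable continuum model of toluene at B3LYP-D3(BJ)/def2-SVP, in electronic energy, raises the barrier, counted from the separated molecules, by 2.2 kcal/mol, and going from the gas phase to the SMD (solvation model based on density) continuum model of toluene at B3LYP-D3(BJ)/def2-SVP, in electronic energy, raises the barrier, counted from the separated molecules, by 1.3 kcal/mol.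

Where does the step lead in the end? The path closes with a -31.3 kcal/mol reaction energy in electronic energy between the minima at the two ends of the path at ωB97M-V/def2-TZVP//B3LYP-D3(BJ)/def2-SVP in the gas phase. The same path has a -25.1 kcal/mol reaction energy in electronic energy between the minima at the two ends of the path at B3LYP-D3(BJ)/def2-SVP in the gas phase. The two sides have a -45.1 kcal/mol reaction energy in electronic energy between the separate, relaxed molecules of the two sides at ωB97M-V/def2-TZVP//B3LYP-D3(BJ)/def2-SVP in the gas phase. The blind forecast of -31.0 kcal/mol for the reaction energy in electronic energy between the separate, relaxed molecules of the two sides at ωB97M-V/def2-TZVP//B3LYP-D3(BJ)/def2-SVP in the gas phase was 14.1 kcal/mol too high.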